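`C[n:6]1[n:5][n:9][c:8](-c2ccccc2C=O)[n:2]1>>C[N-:6][N+:2]#[C:8]c1ccccc1C=O.[N:5]#[N:9]`

`C[n:6]1[n:5][n:9][c:8](-c2ccccc2-c2ccccc2)[n:2]1>>C[N-:6][N+:2]#[C:8]c1ccccc1-c1ccccc1.[N:5]#[N:9]`

As drawn, from left to right, either reaction is a loss of dinitrogen from a 2-substituted tetrazole to a nitrile imine.

The same ring comes apart in the formyl member and in the phenyl member. Each starting molecule holds a five-membered ring of four nitrogens and one carbon. Going round it, N6 carries a methyl group, N5 and N9 are the next two nitrogens, C8 is the ring carbon, and N2 sits between C8 and N6. C8 also carries a benzene ring.

The bond changes are identical in the two reactions. Two bonds break, C8-N9 and N6-N5, and no new connection between atoms appears. N5 and N9 leave the ring as one unit and come off as dinitrogen, with a triple bond between them. What remains is an open chain of C8, N2 and N6. As drawn, C8 and N2 are joined by a triple bond, N2 has a positive formal charge, and N6 has a negative one and keeps its methyl group.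

The one difference lies on the benzene ring. On the ring carbon next to the one bonded to C8, the formyl member has a formyl group and the phenyl member has a second phenyl ring. The changed group therefore stands on no reacting atom and on no neighbour of one: three bonds separate it from C8. It comes through unchanged, and each reaction ends in dinitrogen and a nitrile imine with that group in its place.

The barriers are told in electronic energy, all of them at B3LYP-D3(BJ)/def2-SVP; one set of geometries, from the gas phase, serves both media; at 1.0 kcal/mol or less a gap counts as too close to call; a barrier means, for both members, the height above the reactant at its lowest located minimum.

The barriers in the gas phase are 44.3 kcal/mol for the formyl member and 41.6 kcal/mol for the phenyl member; the gap is 2.7 kcal/mol, and the lower barrier is the phenyl member's.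

The formyl member's barrier stands at 45.8 kcal/mol and the phenyl member's at 43.6 kcal/mol in a conductor-like polarizable continuum model of toluene: the phenyl member has the lower one, by 2.2 kcal/mol.

The change from the gas phase to the conductor-like model of toluene moves the formyl member's barrier by +1.5 kcal/mol and the phenyl member's by +2.0 kcal/mol: the gap (the phenyl member's barrier less the formyl member's) goes from -2.7 kcal/mol to -2.2 kcal/mol and so moves by 0.5 kcal/mol.

Across 46 counted pairs of 46 reactions in this class, a gap moves by 0.2 kcal/mol in the median where a barrier moves by 1.7 kcal/mol (sizes alone), and by 0.7 kcal/mol or less in eight pairs of ten; where the gap is called in the gas phase, in 30 pairs, the order holds in the conductor-like model of toluene in 27, turns in none and is too close to call in 3; this pair is one of those counted.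

Turning to a further pair of the class, the gap in the gas phase stands for the gap in the conductor-like model of toluene, give or take 0.7 kcal/mol in eight cases of ten; against a gap's 0.2 kcal/mol, a barrier's own median move is 1.7 kcal/mol: twice as much or more; none of these numbers says how accurate the continuum model is.

For this pair the gap's move is 0.5 kcal/mol: within the 0.7 kcal/mol of eight in ten; the order of the two holds, with the phenyl member the lower in the gas phase as in the conductor-like model of toluene.

How often such an estimate holds was counted on some computed cases of the class; for further cases it may hold less often.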